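Question: what happens to the bonds in the step `C[CH2:2][B:4]1OCCO1.C1CC1[C:6](=[O:9])[OH:8]>>C[CH3:2].C1CO[B:4]([O:9][C:6](C2CC2)=[O:8])O1`, read from left to right, and how high is its barrier?

In `C[CH2:2][B:4]1OCCO1`, the boron atom B4 sits in a five-membered ring between two ring oxygen atoms, and its third neighbour is C2, the methylene carbon of an ethyl group. In `[O:9]=[C:6]([OH:8])C1CC1`, C6 stands next to a three-membered carbon ring; it holds the doubly bonded oxygen O9 and the hydroxyl oxygen O8, and O8 holds H8. On the right of the arrow stand `C[CH3:2]` and `[O:8]=[C:6]([O:9][B:4]1OCCO1)C1CC1`. Comparing the two sides, H8 has moved onto C2, and B4 now sits on O9. B4-O9 forms, C2-H8 forms, B4-C2 breaks and H8-O8 breaks. Within the carboxyl group, O8-C6 rises to a double bond and C6-O9 drops to a single bond. The ring around B4 stays intact on both sides of the arrow, and so does the three-membered carbon ring. The step drawn here, read from left to right, is a protonolysis of a carbon-boron bond by a carboxylic acid through a six-membered ring.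

The setting, unless another is named: electronic energy, B3LYP-D3(BJ)/def2-SVP, the gas phase, with a barrier measured from the complex of the two partners. By bond order is meant the Wiberg bond order in the IAO basis.

The atoms to watch along the path are B4 and O9, then C2 and H8. Once 2% of the stretch of the path in which the bonds change lies behind, the electronic energy at B3LYP-D3(BJ)/def2-SVP in the gas phase has come to 14.6 kcal/mol above the complex of the two partners; B4-O9 measures 2.02 Å (bond order 0.27), C2-H8 measures 2.21 Å (0.02), B4-C2 measures 1.59 Å (0.94), H8-O8 measures 0.98 Å (0.80).

The path has a single stage. Do the bonds change together or one after the other? Along the path H8-O8 and C2-H8 change together. At which point of the stretch does each new bond reach the middle of its change? B4-O9 is half changed at 40% of the stretch of the path in which the bonds change, and C2-H8 is half changed at 66% of that stretch. And the two bonds that break? B4-C2 is half changed at 66% of that stretch, and H8-O8 is half changed at 64% of that stretch.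

Where does the transition state lie? The transition state is reached at 64% of that stretch, and judged by how far the bond changes have come at the transition state, 50% on average (under 40% early, over 60% late), the transition state is central; the per cent of the stretch says where it lies on the way, which is another measure. Which new bond has come further at the transition state? At the transition state, B4-O9 is further along than C2-H8. And how do B4-C2 and H8-O8 stand against B4-O9 there? At the transition state, B4-C2 is less advanced than B4-O9, and at the transition state, H8-O8 is less advanced than B4-O9.

How high is the barrier? The calculation gives a barrier of 34.8 kcal/mol at B3LYP-D3(BJ)/def2-SVP in the gas phase, in electronic energy, above the complex of the two partners. Beside it stands a barrier of 34.5 kcal/mol at ωB97M-V/def2-TZVP//B3LYP-D3(BJ)/def2-SVP in the gas phase, in electronic energy, above the complex of the two partners.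

At the transition state, the bonds to read are those around H8 and B4. Once 64% of the stretch of the path in which the bonds change lies behind, the electronic energy at B3LYP-D3(BJ)/def2-SVP in the gas phase has come to 34.8 kcal/mol above the complex of the two partners; B4-O9 measures 1.53 Å (bond order 0.72), C2-H8 measures 1.35 Å (0.37), B4-C2 measures 1.84 Å (0.56), H8-O8 measures 1.28 Å (0.38). The path goes on beyond the point at 64% of that stretch: the energy there is still 46.0 kcal/mol above the minimum at the product end of the path. The step has a reaction energy of -11.2 kcal/mol at B3LYP-D3(BJ)/def2-SVP in the gas phase, in electronic energy, between the minima at the two ends of the path.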